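`CO[B:9](OC)[CH2:8]/[CH:2]=[CH:7]/Cl.[CH2:6]=[O:4]`

C7-C6 and B9-O4 have to be made and C8-B9 has to be broken in the step drawn as `CO[B:9](OC)[CH2:8]/[CH:2]=[CH:7]/Cl.[CH2:6]=[O:4]>>CO[B:9](OC)[O:4][CH2:6][C@H:7](Cl)[CH:2]=[CH2:8]`. The step drawn here, read from left to right, is an allylboration of an aldehyde.

The left side holds two molecules. The boron compound `CO[B:9]([CH2:8]/[CH:2]=[CH:7]/Cl)OC` is a dimethyl ester of a boronic acid: B9 carries two methoxy groups and the methylene carbon C8, and C8 is bonded to C2, which is joined by a double bond to C7. C7 bears one hydrogen and the chlorine, and the chlorine and C8 stand trans across that double bond. The other molecule, `[CH2:6]=[O:4]`, is formaldehyde, with two hydrogens on C6 and a double bond from C6 to O4. The right side holds one molecule, `[CH2:8]=[CH:2][C@@H:7](Cl)[CH2:6][O:4][B:9](OC)OC`, a mixed borate ester with three oxygens on B9: those of the two methoxy groups and O4. The new C7-C6 bond joins the chlorine-bearing carbon to the carbonyl carbon of formaldehyde, and boron passes from C8 to O4 through the new B9-O4 bond. C2-C8 rises to a double bond, while C7-C2 and O4-C6 each drop to a single bond. C7, bonded to C6, C2, chlorine and hydrogen, is a stereocentre, drawn with one configuration.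

Electronic energies in the gas phase are used throughout; by reaction energy is meant the difference between the separate, relaxed molecules of the two sides; the geometries come from B3LYP-D3(BJ)/def2-SVP and stay the same at both levels. For this step the calculation gives a reaction energy of -51.5 kcal/mol at B3LYP-D3(BJ)/def2-SVP and of -49.7 kcal/mol at ωB97M-V/def2-TZVP: a shift of +1.8 kcal/mol. Among the 98 steps counted for this class, the median shift is +2.0 kcal/mol, with eight of ten between +0.6 kcal/mol and +2.9 kcal/mol; among those counted, this step lies inside that span. As to a further step of the class, add 2.0 kcal/mol to the value at B3LYP-D3(BJ)/def2-SVP, and the result estimates that step's reaction energy at ωB97M-V/def2-TZVP, with a margin of 1.4 kcal/mol, that span's farthest reach from its median; such a margin covers the move from one level to the other and says nothing of the error left at the second. Applied to this step, the rule turns -51.5 kcal/mol into -49.5 kcal/mol (plus 2.0 kcal/mol); the value computed at ωB97M-V/def2-TZVP is -49.7 kcal/mol, a gap of 0.2 kcal/mol, inside the margin.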